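The question is which bonds are made and lost between the named atoms in the step `CC(=O)Oc1cc[n:5]cc1.C[C:3](=[O:9])[O:7][OH:4]>>CC(=O)Oc1cc[n+:5]([O-:4])cc1.C[C:3]([OH:9])=[O:7]`. The reacting nitrogen N5 is a ring atom of `CC(=O)Oc1cc[n:5]cc1`, a six-membered pyridine ring with an acetate ester attached through its oxygen at the ring carbon opposite N5; N5 itself carries no substituent and no formal charge. The other reactant, `C[C:3](=[O:9])[O:7][OH:4]`, is peracetic acid, and its reacting atoms form one chain: C3 is double-bonded to O9 and single-bonded to O7, O7 is bonded to O4, and O4 carries H4. As drawn, from left to right, this step is an oxidation of a pyridine at nitrogen to its N-oxide by a peracid.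

Two molecules stand on the product side. The first, `CC(=O)Oc1cc[n+:5]([O-:4])cc1`, is the oxide of the starting pyridine, in which N5 carries a formal positive charge and O4 a formal negative charge. The second, `C[C:3]([OH:9])=[O:7]`, is acetic acid and is uncharged. Two bonds form: N5-O4 joins the peracid's outer oxygen to the ring nitrogen, and H4-O9 places the hydrogen on the former carbonyl oxygen. Two bonds break: O4-O7, the peroxide link, and O4-H4. As drawn, O4 ends with N5 as its single bonding partner. At the carbon of the acid, O7-C3 rises to a double bond and C3-O9 drops to a single bond. O7 is the carbonyl oxygen of `C[C:3](=[O:7])[OH:9]`, and O9 is its hydroxyl oxygen.

Both reaction energies are differences between the separate, relaxed molecules of the two sides, product side less reactant side; in this class two molecules become two others; the level is B3LYP-D3(BJ)/def2-SVP in the gas phase, for geometries and harmonic frequencies too. For this step the calculation gives a reaction energy of -24.2 kcal/mol in electronic energy and of -23.7 kcal/mol with zero-point energy: its correction is +0.5 kcal/mol. Zero-point energy is what vibrations hold even at absolute zero: the correction is the product side's zero-point energy less the reactant side's. Taking every class together, over 2,071 computed steps in which two molecules become two others, none larger than 23 non-hydrogen atoms, around a median of +1.2 kcal/mol, four in five of the corrections lie from -0.2 kcal/mol to +1.8 kcal/mol; for a step whose class is not counted, that gives: electronic reaction energy plus 1.2 kcal/mol, margin 1.4 kcal/mol. A step run backwards has the opposite correction, though, so that estimate holds only for steps like those counted. For the 58 steps counted in this class alone the correction has a median of +0.6 kcal/mol and spans +0.5 kcal/mol to +0.7 kcal/mol in four cases of five; this step lies at the lower end of that range. For a further step of the class: add 0.6 kcal/mol to its electronic reaction energy to obtain the one with zero-point energy; margin 0.1 kcal/mol (how far that range reaches from its median); the margins told here describe the correction's spread, not the reaction energy's accuracy. For this step the count of molecules alone leads to -23.0 kcal/mol, the calculation to -23.7 kcal/mol: a gap of 0.7 kcal/mol, inside the count's margin of 1.4 kcal/mol. With the class's median instead, -24.2 kcal/mol plus 0.6 kcal/mol makes -23.6 kcal/mol, 0.1 kcal/mol away from the computed -23.7 kcal/mol, inside the class's margin of 0.1 kcal/mol; of the two the class's rule lands nearer.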